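`C[Si:9](C)(C)[C:7](c1cccc(C(F)(F)F)c1)=[O:5]`

Si9-O5 has to form and Si9-C7 has to break in this step: `C[Si:9](C)(C)[C:7](c1cccc(C(F)(F)F)c1)=[O:5]>>C[Si:9](C)(C)[O:5][C:7]c1cccc(C(F)(F)F)c1`. As drawn, from left to right, this step is a 1,2-shift of silicon from carbon to oxygen in an acylsilane.

What is the starting molecule? The reactant `C[Si:9](C)(C)[C:7](=[O:5])c1cccc(C(F)(F)F)c1` is neutral, and no atom in it carries a formal charge. Its carbonyl carbon, C7, is double-bonded to O5 and has two further neighbours: the silicon atom Si9 and one carbon of an aromatic ring.

What sits on the silicon? Beside C7, Si9 bears three methyl groups. These stay on Si9 throughout, and none of their bonds is among those that change.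

What sits on the ring? The six-membered benzene ring is joined to C7 through one ring carbon. A trifluoromethyl group stands meta to that carbon, and the other four ring positions bear hydrogen. The ring and its trifluoromethyl group are the same on both sides of the arrow.

Which third bond changes? C7 and O5 are directly bonded in the reactant, and both silicon bonds that change run to this same pair of atoms. C7-O5 stays in place and drops to a single bond. No hydrogen changes its position, and reactant and product are isomers.

What is new in the product? In `C[Si:9](C)(C)[O:5][C:7]c1cccc(C(F)(F)F)c1`, the new bond Si9-O5 makes O5 a bridge between Si9 and C7. C7 now bears O5 and the ring carbon alone, with no hydrogen, and is drawn as a neutral two-coordinate carbon: a carbene.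

The geometries come from B3LYP-D3(BJ)/def2-SVP; the barriers, electronic energies in the gas phase, count from the reactant at its lowest located minimum. This step's barrier is 36.2 kcal/mol at B3LYP-D3(BJ)/def2-SVP and 29.4 kcal/mol at ωB97M-V/def2-TZVP: it moves by -6.8 kcal/mol. Among the 43 steps of its class computed alike the median move is -7.1 kcal/mol; between -7.8 kcal/mol and -6.7 kcal/mol lie eight of ten: this step lies inside that span. In eight of ten or more of these steps the class's median, added to the barrier at B3LYP-D3(BJ)/def2-SVP, gave the barrier at ωB97M-V/def2-TZVP to within 0.7 kcal/mol: on a next step of the class computed alike allow for that much. For this step too the sum came within the allowance: 29.1 kcal/mol, 0.3 kcal/mol from its barrier at ωB97M-V/def2-TZVP; with nothing added the two barriers lie 6.8 kcal/mol apart; this step is one of the 43 steps counted.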